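Student: Can you take me through this step, `COCC[C:3]#[CH:5].C[S:8][OH:7]>>COCC/[CH:3]=[CH:5]/[S@:8](C)=[O:7]`, bond by bond?

Tutor: Let us begin with the drawing. C5 is the end carbon of the alkyne and carries a hydrogen of its own. C3 is the inner alkyne carbon, and it carries a two-carbon chain ending in a methoxy group. S8 bears a methyl group and is joined to O7, and O7 bears H7. Partner A is `[CH:5]#[C:3]CCOC`, which bears C3 and C5, and partner B is `C[S:8][OH:7]`, which bears H7, O7 and S8.

As drawn, from left to right, this step is a syn addition of a sulfenic acid to an alkyne over five centres, giving the vinyl sulfoxide.

Now the bonds. C3-H7 forms, C5-S8 forms and O7-H7 breaks, while the triple bond C3-C5 ends as a double bond and the single bond O7-S8 becomes a double bond. That leaves some open questions. How stretched are these bonds at the saddle point, how far has each travelled, does H7 leave O7 ahead of its arrival at C3, and which partner hands electrons to the other?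

Take the saddle point first. The optimised structure has lengths of 1.47 Å for C3-H7 and 2.33 Å for C5-S8 and 1.15 Å for O7-H7 at the transition state. For scale, the ends of the path have an O7-H7 distance of 0.97 Å at the reactant end of the path, a C3-H7 distance of 1.10 Å at the product end of the path and a C5-S8 distance of 1.81 Å.

To put a measure on progress, note that the charges are IAO charges and the bond orders are of Wiberg's kind, in the IAO basis, at B3LYP-D3(BJ)/def2-SVP. On that measure, C3-H7 has covered 36% of the way to its product bond order at the transition state, O7-H7 has covered 37% of the way to its product bond order, and C5-S8 has covered 47% of the way to its product bond order. The three forming and breaking bonds have made 40% of their change in bond order on average, and the saddle point is central.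

And the travelling hydrogen? Along the path O7-H7 and C3-H7 change together, and at the transition state, O7-H7 and C3-H7 are about equally far along. The path runs in one stage.

Which way do the electrons go? Partner B has given up 0.18 e of charge at the transition state, and partner A has taken up 0.18 e of charge at the transition state. On the sulfur, the calculation has S8 with a charge of 0.33 e at the reactant end of the path and S8 with a charge of 0.64 e at the transition state.

How high is the climb, then? Here the level is ωB97M-V/def2-TZVP//B3LYP-D3(BJ)/def2-SVP in the gas phase, energies are told in electronic energy and a barrier is measured from the complex of the two partners, save where something else is named. The calculation finds a barrier that comes to 21.3 kcal/mol in electronic energy above the complex of the two partners at ωB97M-V/def2-TZVP//B3LYP-D3(BJ)/def2-SVP in the gas phase.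

Where does the step end? It ends with a -24.1 kcal/mol reaction energy in electronic energy between the minima at the two ends of the path at ωB97M-V/def2-TZVP//B3LYP-D3(BJ)/def2-SVP in the gas phase.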